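`CC[C:8](=[O:1])/[C:4](C)=[C:7](/C)[O:3][SiH:2](C)C`

O1-Si2 has to form and O3-Si2 has to break. Si2, with its hydrogen and two methyl groups, passes from one oxygen to the other. In the reactant `CC[C:8](=[O:1])/[C:4](C)=[C:7](/C)[O:3][SiH:2](C)C`, O1 is the carbonyl oxygen on C8, which also carries an ethyl group, while O3 is bonded to C7 and to Si2. C4 and C7 each carry a methyl group and are joined by a double bond.

What has to happen to the carbon chain for the product `CC/[C:8]([O:1][SiH:2](C)C)=[C:4](\C)[C:7](C)=[O:3]` to appear? C8-C4 rises to a double bond and C4-C7 drops to a single bond. C7-O3 rises to a double bond and O1-C8 drops to a single bond. The three carbons C8, C4 and C7 stay joined, and the carbonyl group and the silicon have traded places along the chain.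

The saddle point of this shift and the minima on both sides were optimised at B3LYP-D3(BJ)/def2-SVP in the gas phase. Every other level here is a single point on those geometries.

How high is the barrier at the geometry's own level? Unless something else is named, an energy here is an electronic energy at B3LYP-D3(BJ)/def2-SVP in the gas phase, and a barrier is counted from the reactant at its lowest located minimum. The passage of Si2 from O3 to O1 meets a barrier of 5.4 kcal/mol in electronic energy above the reactant at its lowest located minimum at B3LYP-D3(BJ)/def2-SVP in the gas phase.

What do the other two levels give for that barrier? The first single point yields a barrier of 5.7 kcal/mol in electronic energy above the reactant at its lowest located minimum at B3LYP/def2-SVP//B3LYP-D3(BJ)/def2-SVP in the gas phase. The second yields a barrier of 5.5 kcal/mol in electronic energy above the reactant at its lowest located minimum at ωB97X-D/def2-SVP//B3LYP-D3(BJ)/def2-SVP in the gas phase.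

And what separates the two sides of the step? The geometry's own level has a reaction energy in electronic energy between the separate, relaxed molecules of the two sides at B3LYP-D3(BJ)/def2-SVP in the gas phase that comes to 0.6 kcal/mol. The first single point has a reaction energy in electronic energy between the separate, relaxed molecules of the two sides at B3LYP/def2-SVP//B3LYP-D3(BJ)/def2-SVP in the gas phase that comes to 1.4 kcal/mol. The second has a reaction energy in electronic energy between the separate, relaxed molecules of the two sides at ωB97X-D/def2-SVP//B3LYP-D3(BJ)/def2-SVP in the gas phase that comes to 0.8 kcal/mol.

How far apart do the barriers lie, level against level? The dispersion term comes up for the first single point. At B3LYP-D3(BJ)/def2-SVP, in electronic energy, the D3(BJ) dispersion term moves the barrier, counted from the reactant at its lowest located minimum, by 0.3 kcal/mol, which counts as about the same.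

And the second single point, set against the geometry's own level? In electronic energy in the gas phase, the change from B3LYP-D3(BJ)/def2-SVP to ωB97X-D/def2-SVP//B3LYP-D3(BJ)/def2-SVP moves the barrier, counted from the reactant at its lowest located minimum, by 0.2 kcal/mol, which counts as about the same.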